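In the substrate `N1CCN(CC1)c1c[n:4]c2cc(ccc2n1)C#N`, N4 is a ring nitrogen that bears no substituent; its two ring neighbours are a CH carbon and a fusion carbon of the bicyclic core. That CH carbon is bonded to the ring carbon carrying the piperazine ring, and the cyano group stands on the carbocyclic ring. In the chloromethane `[CH3:7][Cl:3]`, C7 bears three hydrogens and Cl3. The step as drawn is `C(#N)c1ccc2c([n:4]cc(N3CCNCC3)n2)c1.[CH3:7][Cl:3]>>c1(c[n+:4]([CH3:7])c2c(ccc(C#N)c2)n1)N1CCNCC1.[Cl-:3]`. The change drawn is a halide displacement at carbon by a pyridine-type ring nitrogen. The bond N4-C7 forms and C7-Cl3 breaks; the ring nitrogen gains a methyl group and a formal positive charge, and Cl3 leaves as chloride. How high is the saddle point between these two sides? Does one number answer that, or does the answer differ with the kind of energy and with the zero of the count?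

The scale is gas-phase electronic energy, from the isolated molecules, if nothing else is said. OrbMol v2 (a neural network potential) provided both geometries and energies. On this footing the step has a barrier of 37.2 kcal/mol in electronic energy above the isolated molecules. One starting conformer lies behind the barrier.

The next question concerns the kind of energy. The treatment of low modes after Grimme gives each vibration an entropy between that of a harmonic oscillator and that of a free rotor, closer to the rotor the softer the vibration, while zero-point energy and enthalpy stay harmonic. With this treatment the same saddle point has a barrier of 49.3 kcal/mol in free energy (298 K, 1 atm, low modes after Grimme) above the separate molecules. Free energy in place of electronic energy raises the barrier counted from the separate molecules by 12.1 kcal/mol.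

From where is the barrier counted? The same saddle point also carries a barrier of 39.0 kcal/mol in electronic energy above the complex of both partners. From the partners' complex the electronic barrier is 1.8 kcal/mol higher than from the separated molecules. The free-energy counterpart is a barrier of 42.0 kcal/mol in free energy above the complex of the two partners. The potential was fitted to ωB97M-V/def2-TZVPD.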